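`Br[C:7]([CH:3]=[CH2:5])=[CH2:8].C/[N:1]=[CH:6]/c1ccncc1`

You asked: when the group on C7 of this diene is swapped, what else changes along with the barrier?

Let us begin with the drawing of the bromo member: `Br[C:7]([CH:3]=[CH2:5])=[CH2:8].C/[N:1]=[CH:6]/c1ccncc1>>C[N:1]1[CH2:5][CH:3]=[C:7](Br)[CH2:8][C@@H:6]1c1ccncc1`. The diene carries its varied group on C7, and the bromo member has a bromine atom there. C8 and C5 are the two methylene ends of the diene, and C3 carries only a hydrogen. The imine partner, `C/[N:1]=[CH:6]/c1ccncc1`, stays the same in all six members. Its N1 bears a methyl group, and its C6 bears a hydrogen and a pyridine ring, joined through the ring carbon opposite the ring nitrogen.

Two bonds form in every member: C8-C6 and C5-N1. C6-N1 drops to a single bond, C8-C7 and C3-C5 each drop to a single bond, and C7-C3 rises to a double bond. At the transition state the reacting atoms form a ring of six atoms in each member.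

What differs, then? Only the group on C7, one bond away from C8 and two bonds away from C5. Three members, bromo, chloro and fluoro, place a halogen atom directly on C7. The other three, methyl, trifluoromethyl and formyl, place a carbon atom there.

How high is the climb for each member? For the energies that now enter, energies are given in electronic energy at ωB97M-V/def2-TZVP//B3LYP-D3(BJ)/def2-SVP in the gas phase and a barrier is counted from the separated molecules, unless something else is named. Each member's transition state is the endo one; the exo paths are not compared here. Starting with one member from each group, the calculation has it that the barrier in electronic energy above the separated molecules at ωB97M-V/def2-TZVP//B3LYP-D3(BJ)/def2-SVP in the gas phase for the bromo member, 22.8 kcal/mol, and that for the methyl member, 23.4 kcal/mol, are about the same. Again with one from each group, the barrier in electronic energy above the separated molecules at ωB97M-V/def2-TZVP//B3LYP-D3(BJ)/def2-SVP in the gas phase for the trifluoromethyl member, 22.1 kcal/mol, and that for the chloro member, 23.0 kcal/mol, are about the same. In the remaining pair, computed values show that the barrier in electronic energy above the separated molecules at ωB97M-V/def2-TZVP//B3LYP-D3(BJ)/def2-SVP in the gas phase for the formyl member, 21.3 kcal/mol, is lower than that for the fluoro member, 23.6 kcal/mol. All six barriers lie within a range of 2.3 kcal/mol between the lowest and the highest value of the barrier in electronic energy above the separated molecules at ωB97M-V/def2-TZVP//B3LYP-D3(BJ)/def2-SVP in the gas phase in the series.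

Now we can look for a companion quantity, one at a time. What length does one of the new bonds have at the transition state? In rising order of the length of C5-N1 at the transition state: the trifluoromethyl member, 1.85 Å, and the bromo member, 1.86 Å, and the chloro member, 1.87 Å, and the fluoro member, 1.88 Å, about the same; the methyl member, 1.92 Å; the formyl member, 1.97 Å.

How far have the two new bonds come? For this question, by bond order is meant the Wiberg bond order in the IAO basis, at B3LYP-D3(BJ)/def2-SVP. Take the bromo member: C8-C6 has covered 23% of the way to its product bond order at the transition state of the bromo member, and C5-N1 has covered 55% of the way to its product bond order. Compare the methyl member: C8-C6 has covered 30% of the way to its product bond order at the transition state of the methyl member, and C5-N1 has covered 51% of the way to its product bond order. Where do these two transition states lie on the path? The transition state of the bromo member is early, while the transition state of the methyl member is central.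

The next quantity is the energy of the whole reaction, from the two separate reactants to the ring product. In rising order of the reaction energy in electronic energy between the separate, relaxed molecules of the two sides at ωB97M-V/def2-TZVP//B3LYP-D3(BJ)/def2-SVP in the gas phase: the formyl member, -37.1 kcal/mol; the trifluoromethyl member, -35.1 kcal/mol; the methyl member, -33.4 kcal/mol, and the bromo member, -33.2 kcal/mol, and the chloro member, -33.0 kcal/mol, about the same; the fluoro member, -31.6 kcal/mol.

Does the reaction energy go along with the barrier here?

Among the six members, in every pair that differs in both, the lower barrier in electronic energy above the separated molecules at ωB97M-V/def2-TZVP//B3LYP-D3(BJ)/def2-SVP in the gas phase goes with the lower reaction energy between the separate, relaxed molecules of the two sides.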